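The forecaster reasoned that a four-carbon chain whose two ends bond to each other should be a ring closure with a twisting of the terminal carbons. What do the drawn structures themselves say? The reactant `C/[CH:4]=[C:1](/C)[CH:2]=[C:7](N)N` has the chain C4, C1, C2, C7, with two amino groups on C7 and a methyl group each on C1 and C4. In the product `C[CH:4]1[C:7](N)(N)[CH:2]=[C:1]1C` these four atoms make a four-membered ring. C7-C4 forms. C7-C2 drops to a single bond, C1-C2 rises to a double bond, and C1-C4 drops to a single bond. No drawn bond is broken.

What would one have to know to guess the barrier? The forecaster argued that the nitrogen lone pairs would push electron density along the chain toward C4. It reasoned that this polarization should assist the closure and bring the barrier somewhat below that of an unsubstituted chain. Against that, the forecaster held that the small ring and the saturated C7 should place the product above the reactant, so that the barrier would still be high. From such a product the forecaster inferred that the transition state should be late, and that the terminal carbons would already stand fairly close to each other.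

Where do the terminal carbons stand at the saddle point? The calculation gives a C7-C4 distance of 2.22 Å at the transition state, and the closed ring shows a C7-C4 distance of 1.60 Å at the product end of the path. The saddle point carries a single imaginary frequency of 443i cm-1.

How much of a bond is that? A convention has to come in here: charges are IAO charges and bond orders are Wiberg bond orders in the IAO basis, at B3LYP-D3(BJ)/def2-SVP. The calculation finds C7-C4 with a bond order of 0.44 at the transition state, and C7-C4 has covered 45% of the way to its product bond order. Around the ring it finds C7-C2 with a bond order of 1.15, C1-C2 with a bond order of 1.60 and C1-C4 with a bond order of 1.26. As for the course of the changes, along the path the bonds change in one stage.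

What do the charges at the two ends say about polarization? At the start the calculation puts 0.24 e on C7 at the reactant end of the path and -0.18 e on C4. At the saddle point it puts 0.26 e on C7 at the transition state and -0.24 e on C4.

How high is the climb, and where does the path end? For what follows, energies are given in electronic energy at ωB97M-V/def2-TZVP//B3LYP-D3(BJ)/def2-SVP in the gas phase, unless something else is named, and a barrier is counted from the minimum at the reactant end of the path. The calculation gives a 48.1 kcal/mol barrier in electronic energy above the minimum at the reactant end of the path at ωB97M-V/def2-TZVP//B3LYP-D3(BJ)/def2-SVP in the gas phase. For the ring against the open chain it gives a reaction energy of 13.8 kcal/mol in electronic energy between the minima at the two ends of the path at ωB97M-V/def2-TZVP//B3LYP-D3(BJ)/def2-SVP in the gas phase.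

Now the guesses, one at a time. On the distance between the chain ends, the blind forecast of 2.15 Å for C7-C4 at the transition state came out 0.07 Å too short, which counts as a hit. On the place of the saddle point along the path, the blind forecast that the transition state would be late does not hold: the transition state is central. On the height, the blind forecast of 41.0 kcal/mol for the barrier in electronic energy above the minimum at the reactant end of the path at ωB97M-V/def2-TZVP//B3LYP-D3(BJ)/def2-SVP in the gas phase came out 7.1 kcal/mol too low.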